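`C[C:6](O)=[C:5](C)C.N[CH:8]=[O:1]`

What happens to this ring closure if the amino group on the carbonyl carbon is replaced by a methyl group?

The single change sits on C8: it carries an amino group in `NC=O` and a methyl group in `CC=O`. The other partner is `C[C:5](C)=[C:6](C)O` in both reactions, with a hydroxyl group and a methyl group on C6 and two methyl groups on C5. The amino member is drawn as `C[C:6](O)=[C:5](C)C.N[CH:8]=[O:1]>>C[C:6]1(O)[CH:8](N)[O:1][C:5]1(C)C`, and the methyl member as `C[CH:8]=[O:1].C[C:6](O)=[C:5](C)C>>C[C@@H:8]1[O:1][C:5](C)(C)[C@@:6]1(C)O`.

Read the drawings atom by atom. C6-C8 forms and C5-O1 forms, while C6-C5 and C8-O1 each drop to a single bond. A ring of four atoms closes through C6, C8, O1 and C5. The varied group therefore stands directly on a reacting atom, one that gains a bond. That leaves three questions. How high is the barrier in each member? How far has each new bond come at the transition state? And where does each step end?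

Begin with the barrier. Unless something else is named, an energy here is an electronic energy at ωB97M-V/def2-TZVP on geometries from B3LYP-D3(BJ)/def2-SVP in the gas phase, and a barrier is counted from the complex of the two partners. In the calculation, from the methyl member to the amino member the barrier in electronic energy above the complex of the two partners at ωB97M-V/def2-TZVP//B3LYP-D3(BJ)/def2-SVP in the gas phase goes up by 6.8 kcal/mol, from 54.0 kcal/mol to 60.8 kcal/mol.

Now to the transition states. The bond orders are of Wiberg's kind, in the IAO basis, at B3LYP-D3(BJ)/def2-SVP. C6-C8 ends on the atom that was changed, and it is the bond to examine now. How far has it come? The share of its change in bond order that C6-C8 has made at the transition state of the methyl member, 73%, is larger than that at the transition state of the amino member, 62%. The other new bond, C5-O1, ends on the carbonyl oxygen. Here the calculation finds that the share of its change in bond order that C5-O1 has made at the transition state of the methyl member, 32%, and that at the transition state of the amino member, 31%, are about the same.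

Within each member, how do the two bonds stand against each other? At the transition state of the amino member, C6-C8 is further along than C5-O1, and at the transition state of the methyl member, C5-O1 is less advanced than C6-C8. Averaging over the pair, the two forming bonds have made 47% of their change in bond order on average at the transition state of the amino member, and the two forming bonds have made 52% of their change in bond order on average at the transition state of the methyl member. How evenly do the bonds change? The amino member shows a synchronicity of 0.66 at the transition state of the amino member, and the methyl member shows a synchronicity of 0.61 at the transition state of the methyl member. And the position along the path? The transition state is central in both members.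

Where does each step end? The reaction energy in electronic energy between the minima at the two ends of the path at ωB97M-V/def2-TZVP//B3LYP-D3(BJ)/def2-SVP in the gas phase for the amino member, 7.3 kcal/mol, is higher than that for the methyl member, -5.9 kcal/mol.

Does the barrier go along with the share that C6-C8 has made at the transition state?

In this pair the lower barrier in electronic energy above the complex of the two partners at ωB97M-V/def2-TZVP//B3LYP-D3(BJ)/def2-SVP in the gas phase goes with the larger share of its change in bond order that C6-C8 has made at the transition state.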